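Start with what you can read off the drawings. Take the azide `CS(=O)(=O)[N:9]=[N+:8]=[N-:3]` and the two alkenes, `C[C:1]([N+](=O)[O-])=[CH2:6]` and `C[C:1](C)=[CH2:6]`. What sits on the reacting atoms? On the azide, N9 carries the sulfonyl group and N3 is the free end. On the alkenes, C6 is a bare methylene end in both. C1 carries a methyl group and a nitro group in the nitro member, and two methyl groups in the methyl member. Here is the nitro member as drawn: `CS(=O)(=O)[N:9]=[N+:8]=[N-:3].C[C:1]([N+](=O)[O-])=[CH2:6]>>CS(=O)(=O)[N:9]1[N:8]=[N:3][CH2:6][C@:1]1(C)[N+](=O)[O-]`. In both members N9-C1 forms and N3-C6 forms, and the atoms N9, N8, N3, C6 and C1 close a five-membered ring. The group that varies therefore stands on C1, an atom that gains a bond.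

What should that one change do? The forecaster reasoned that the sulfonyl group would pull density out of the azide and leave N3 the electrophilic end. Two methyl groups on C1 should push density onto C6 and let it feed electrons into N3. A nitro group on C1 would drain the alkene and leave neither partner wanting to donate. The forecaster argued that losing the conjugation of the nitro group with the double bond would add further cost. The forecaster concluded that the methyl member would have the lower barrier, and it guessed a figure for the gap.

Unless something else is named, an energy here is an electronic energy at ωB97M-V/def2-TZVP on geometries from B3LYP-D3(BJ)/def2-SVP in the gas phase and a barrier is counted from the separated molecules. The blind forecast that the methyl member would have the lower barrier holds: the barrier in electronic energy above the separated molecules at ωB97M-V/def2-TZVP//B3LYP-D3(BJ)/def2-SVP in the gas phase for the methyl member, 17.8 kcal/mol, is lower than that for the nitro member, 20.8 kcal/mol. Between the two members, the calculation says that the barrier in electronic energy above the separated molecules at ωB97M-V/def2-TZVP//B3LYP-D3(BJ)/def2-SVP in the gas phase of the nitro member lies 3.0 kcal/mol above that of the methyl member. As for the size of that gap, the blind forecast of 6.0 kcal/mol for the gap by which the methyl member would lie below the other, both barriers taken in electronic energy above the separated molecules at ωB97M-V/def2-TZVP//B3LYP-D3(BJ)/def2-SVP in the gas phase, came out 3.0 kcal/mol too large.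

Now look inside the two transition states. Bond orders are Wiberg bond orders in the IAO basis and charges are IAO charges, at B3LYP-D3(BJ)/def2-SVP. The transition state is early in both members. Begin at C1, where the group sits: in the optimised structures, N9-C1 has made 25% of its change in bond order at the transition state of the methyl member, and N9-C1 has made 30% of its change in bond order at the transition state of the nitro member. And what about the other new bond, out at the methylene end? The share of its change in bond order that N3-C6 has made at the transition state of the methyl member, 38%, is smaller than that at the transition state of the nitro member, 46%.

Where does the step end? At the close of the path, the reaction energy in electronic energy between the separate, relaxed molecules of the two sides at ωB97M-V/def2-TZVP//B3LYP-D3(BJ)/def2-SVP in the gas phase for the methyl member, -31.0 kcal/mol, and that for the nitro member, -30.2 kcal/mol, are about the same.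

Take the charges next, atom by atom. The two members are about the same in the charge on N3 and the charge on C1, all at the transition state. On C6, the charge on C6 at the transition state of the methyl member, -0.30 e, is more negative than that at the transition state of the nitro member, -0.27 e. And on N9, the atom that bonds to C1? The charge on N9 at the transition state of the nitro member, -0.47 e, is more positive than that at the transition state of the methyl member, -0.51 e.

Does the charge on N9 at the transition state go along with the barrier here?

In this pair the lower barrier in electronic energy above the separated molecules at ωB97M-V/def2-TZVP//B3LYP-D3(BJ)/def2-SVP in the gas phase goes with the more negative charge on N9 at the transition state.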